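`C=C[C:9]#[N+:5][O-:3].CC(=O)O[CH:4]=[C:1](C)C`

Two bonds have to be made in this step, C9-C1 and O3-C4, and none of the drawn bonds is broken outright. The reactants are `C=C[C:9]#[N+:5][O-:3]`, in which C9 is triply bonded to a positively charged N5 that carries the negatively charged O3, and `CC(=O)O[CH:4]=[C:1](C)C`, in which C4 bears the acetoxy group and C1 bears two methyl groups. In the product `C=C[C:9]1=[N:5][O:3][C@@H:4](OC(C)=O)[C:1]1(C)C` the C9-N5 bond drops to a double bond and the C1-C4 bond drops to a single bond. The atoms C9, N5, O3, C4 and C1 then make up a ring, with a vinyl group still attached to C9. At the saddle point the reacting atoms form a ring of five atoms.

How high is the barrier of this one saddle point, and which number is meant by that word? An energy needs a convention, and here the level is ωB97M-V/def2-TZVP//B3LYP-D3(BJ)/def2-SVP in the gas phase and the energies are given in electronic energy, unless something else is named; a barrier is counted from the separated molecules. In these terms the calculation gives a barrier of 17.5 kcal/mol in electronic energy above the separated molecules at ωB97M-V/def2-TZVP//B3LYP-D3(BJ)/def2-SVP in the gas phase.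

What does each further kind of energy do to this value? With the vibrational ground state included, the same saddle point has a barrier of 18.4 kcal/mol in electronic energy with zero-point energy above the separated molecules at ωB97M-V/def2-TZVP//B3LYP-D3(BJ)/def2-SVP in the gas phase. The thermal terms lead to a barrier of 17.8 kcal/mol in enthalpy above the separated molecules at ωB97M-V/def2-TZVP//B3LYP-D3(BJ)/def2-SVP in the gas phase. The next kind of energy brings in a barrier of 31.3 kcal/mol in free energy (harmonic, 1 atm) above the separated molecules at ωB97M-V/def2-TZVP//B3LYP-D3(BJ)/def2-SVP in the gas phase. For the size of this step, going from electronic energy to free energy (harmonic, 1 atm) at B3LYP-D3(BJ)/def2-SVP in the gas phase raises the barrier, counted from the separated molecules, by 13.8 kcal/mol. How are the softest vibrations to be handled? The alternative treatment yields a barrier of 32.0 kcal/mol in free energy (low modes after Grimme, 1 atm) above the separated molecules at ωB97M-V/def2-TZVP//B3LYP-D3(BJ)/def2-SVP in the gas phase. A free energy also refers to a standard state, and for dissolved species this is a fixed reference concentration of each solute in place of a fixed reference pressure of a gas. Referred to that concentration, the computed value is a barrier of 29.4 kcal/mol in free energy (harmonic, 1 M) above the separated molecules at ωB97M-V/def2-TZVP//B3LYP-D3(BJ)/def2-SVP in the gas phase, and with both changes made it is a barrier of 30.1 kcal/mol in free energy (low modes after Grimme, 1 M) above the separated molecules at ωB97M-V/def2-TZVP//B3LYP-D3(BJ)/def2-SVP in the gas phase.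

From where is the climb counted? The two molecules can meet and form a complex ahead of the saddle point, and this complex is a second possible zero. Counted from there, the optimised structures give a barrier of 25.3 kcal/mol in electronic energy above the complex of the two partners at ωB97M-V/def2-TZVP//B3LYP-D3(BJ)/def2-SVP in the gas phase. The corresponding free energy is a barrier of 26.6 kcal/mol in free energy (harmonic, 1 atm) above the complex of the two partners at ωB97M-V/def2-TZVP//B3LYP-D3(BJ)/def2-SVP in the gas phase. As for the distance between the two zeros, counted from the complex of the two partners the barrier in electronic energy at B3LYP-D3(BJ)/def2-SVP in the gas phase is 9.8 kcal/mol higher than counted from the separated molecules. One caution: in a basis of this size each partner borrows the other's basis functions once the two are close, which lowers the complex and the transition state by a few kcal/mol against the separated molecules (basis-set superposition).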